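`[CH:3]#[N+:6][O-:2].C/[N:1]=[CH:9]/CC(F)(F)F>>C[N:1]1[CH:3]=[N:6][O:2][C@@H:9]1CC(F)(F)F`

`C=C[C:3]#[N+:6][O-:2].C/[N:1]=[CH:9]/CC(F)(F)F>>C=C[C:3]1=[N:6][O:2][C@@H:9](CC(F)(F)F)[N:1]1C`

The two reactions drawn here belong to one class: read from left to right, each is a 1,3-dipolar cycloaddition of a nitrile oxide to an imine.

A single group separates the two structures: C3 of the nitrile oxide bears a hydrogen atom in the hydrogen member and a vinyl group in the vinyl member. In both members the nitrile oxide is an open chain of three atoms, C3, N6 and O2, with a triple bond between C3 and N6, a positive formal charge on N6 and a negative formal charge on O2. The imine is the same molecule in both members: N1 carries a methyl group and is double-bonded to C9, and C9 carries one hydrogen atom and a methylene group that bears a trifluoromethyl group. Two bonds form, C3-N1 and O2-C9, so the carbon end of the nitrile oxide joins the imine nitrogen and its oxygen end joins the imine carbon. C3-N6 drops to a double bond and N1-C9 drops to a single bond. The changed group stands directly on a reacting atom: C3 is one end of the new C3-N1 bond. The double bond of the vinyl group is drawn unchanged in the product. Each product is a neutral five-membered ring of O2, N6, C3, N1 and C9, with the ring's one double bond between C3 and N6.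

Each structure is the one optimised in the gas phase, with the solvent model added by a single-point calculation; either member's barrier starts from the separated molecules; the barriers are given in electronic energy, all of them at B3LYP-D3(BJ)/def2-SVP; a gap is called only where it is larger than 1.0 kcal/mol.

In the gas phase the calculation gives 9.0 kcal/mol for the hydrogen member and 4.6 kcal/mol for the vinyl member; between the two lies a gap of 4.4 kcal/mol, the vinyl member being the lower.

In a conductor-like polarizable continuum model of acetonitrile the barrier is 10.8 kcal/mol for the hydrogen member and 6.7 kcal/mol for the vinyl member; the gap is 4.1 kcal/mol, and the lower barrier is the vinyl member's.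

The barriers move by +1.8 kcal/mol for the hydrogen member and by +2.1 kcal/mol for the vinyl member between the gas phase and the conductor-like model of acetonitrile; the gap, the vinyl member's barrier less the hydrogen member's, goes from -4.4 kcal/mol to -4.1 kcal/mol: a move of 0.3 kcal/mol.

Across 67 counted pairs of 59 reactions in this class, barriers move by 2.5 kcal/mol in the median, gaps by 0.4 kcal/mol, each taken without its sign; in eight of ten pairs the gap moves by 1.6 kcal/mol at most; 56 of the pairs have a gap that is called in the gas phase: in the conductor-like model of acetonitrile the order is kept in 51 of these, turned round in none and too close to call in 5; this pair is one of those counted.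

If a further pair of this class is in question, the gap in the conductor-like model of acetonitrile is usually found within 1.6 kcal/mol of the gap in the gas phase; a barrier by itself moves by 2.5 kcal/mol in the median, at least twice as far as a gap (0.4 kcal/mol); how true the continuum model is lies outside these numbers.

Worked on this pair: a move of 0.3 kcal/mol, within the allowance of 1.6 kcal/mol; and the order stands: the lower barrier is the vinyl member's in the gas phase and in the conductor-like model of acetonitrile.

How often such an estimate holds was counted on some computed cases of the class; for further cases it may hold less often.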